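Question: for the addition `C[C:5](=O)[OH:6].C=C[C:3](C)=[CH2:7]>>C=C[C:3](C)([C:5](C)=O)[CH2:7][OH:6]`, describe from the structures which bonds change, and then characterise the transition state and the energies.

How far has each of the three forming and breaking bonds come at a saddle point that must handle all of them within one small ring?

The answer begins with the drawn structures. The reactants are the acid `C[C:5](=O)[OH:6]` and the diene `C=C[C:3](C)=[CH2:7]`. In the acid, C5 is the carbonyl carbon; it carries a methyl group, the carbonyl oxygen and the hydroxyl oxygen O6. In the diene, C3 carries a methyl group and a vinyl group and is doubly bonded to the methylene carbon C7. The product is `C=C[C:3](C)([C:5](C)=O)[CH2:7][OH:6]`. Setting the two sides next to each other shows the changes. C5-C3 forms, which places the acetyl group on C3. O6-C7 forms, which places the hydroxyl group on C7. C5-O6 breaks, and O6 keeps its hydrogen on both sides. C3-C7 drops to a single bond. The vinyl group is drawn unchanged. In the product C3 has four carbon neighbours. The reacting atoms C5, O6, C7 and C3 form a ring of four atoms at the transition state.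

The RGD1 data set reports no path followed from this saddle point at a DFT level; it assigned the saddle point to this reaction with a trained classifier. The saddle point and the energies are the set's: electronic energies at B3LYP-D3/TZVP in the gas phase, each side as the set optimised it, each molecule on its own. Ours, at B3LYP-D3(BJ)/def2-SVP on the set's geometries, are the bond orders (Wiberg, IAO basis) and the IAO charges.

What are the distances in that ring? The optimised saddle point has 2.09 Å for C5-C3 and 1.84 Å for O6-C7 and 1.70 Å for C5-O6 at the transition state. What do the bond orders add on the two new bonds? Here the bond order of O6-C7 at the transition state, 0.48, is larger than that of C5-C3, 0.36. The former double bond of the diene shows a bond order of 1.26 for C3-C7 at the transition state.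

How do the shares of change compare for the two bonds at O6, the one that breaks and the one that forms? By the computed bond orders, C5-O6 stands at 49% of its change in bond order, and O6-C7 stands at 49% of its change in bond order. Accordingly, at the transition state, C5-O6 and O6-C7 are about equally far along. For the carbon-carbon bond, C5-C3 stands at 39% of its change in bond order at the transition state.

Does the saddle point look like one side or the other? Over the ring, on average the three forming and breaking bonds stand at 46% of their change in bond order, and this is a central transition state.

How high is the climb? The calculation finds a barrier of 56.3 kcal/mol above the separate reactants. How do the two sides compare? The step has a reaction energy of -2.3 kcal/mol. For the way back, the computed value is a reverse barrier of 58.6 kcal/mol above the product.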